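A: The structures come first: `CCC[C:4]1=[CH:8][CH2:9][S:5](=O)(=O)[CH2:2][CH:7]=[CH:1]1>>CCC/[C:4]([CH:8]=[CH2:9])=[CH:1]/[CH:7]=[CH2:2].O=[S:5]=O`. The forecaster thought at once of one event in which both carbon-sulfur bonds would break and the ring double bonds would shift.

B: What can be read off the drawing itself?

A: A seven-membered ring in which S5 is bonded to C2 and C9, with double bonds between C4 and C8 and between C1 and C7, and a propyl group on C4. Once S5 has left, C2 and C9 are the two ends of a six-carbon chain. C9-C8, C4-C1 and C7-C2 must rise to double bonds, while C8-C4 and C1-C7 drop to single bonds. As drawn, from left to right, this step is a cheletropic loss of sulfur dioxide from a 2,7-dihydrothiepine 1,1-dioxide to a hexa-1,3,5-triene whose middle double bond is cis along the chain.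

B: How did the forecaster get from there to a barrier?

A: The forecaster reasoned that the flexible ring could supply the twist that the electron count would ask for. The forecaster inferred a barrier from that accessible twist and committed to a figure.

B: And the transition state?

A: The forecaster argued that free sulfur dioxide and a conjugated triene would pay for the bonds lost. An enthalpy change near balance should then give a central transition state.

B: The lengths?

A: Both carbon-sulfur bonds should stretch well past a normal single bond and stop short of separation. The forecaster reasoned that the propyl group on C4 would stabilise the C9-C8-C4 fragment, so C9-S5 should stretch beyond C2-S5.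

B: Now the calculation. What kind of path does it find?

A: The path runs in one stage.

B: Start with the bond on the propyl side.

A: The computed path opens with C9-S5 measuring 1.85 Å at the reactant end of the path and arrives at C9-S5 measuring 2.51 Å at the transition state. The forecast of 2.42 Å for C9-S5 came out 0.09 Å too short, which counts as a hit.

B: The bond on the other side of sulfur?

A: Here the path opens with C2-S5 measuring 1.85 Å at the reactant end of the path and arrives at C2-S5 measuring 2.26 Å at the transition state. The forecast of 2.30 Å for C2-S5 came out 0.04 Å too long, which counts as a hit.

B: How far has the bonding come at that point?

A: By bond order is meant the Wiberg bond order in the IAO basis, by charge the IAO charge, at B3LYP-D3(BJ)/def2-SVP. The three bonds drawn double in the triene show C9-C8 with a bond order of 1.59 at the transition state, C4-C1 with a bond order of 1.47 and C7-C2 with a bond order of 1.45. The two drawn double in the ring show C8-C4 with a bond order of 1.28 and C1-C7 with a bond order of 1.36. Sulfur carries a charge of 1.91 e on S5 at the reactant end of the path, and then a charge of 1.47 e on S5 at the transition state.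

B: And the carbon-sulfur bonds themselves?

A: The saddle point has C9-S5 with a bond order of 0.20 and C2-S5 with a bond order of 0.33. C9-S5 has covered 73% of the way to its product bond order. C2-S5 has covered 57% of the way to its product bond order. On average the two breaking bonds stand at 65% of their change in bond order. The blind forecast that the transition state would be central does not hold: this is a late transition state.

B: What about the energies?

A: Energies are given in enthalpy at ωB97X-D/def2-TZVP//B3LYP-D3(BJ)/def2-SVP in the gas phase, unless something else is named, and a barrier is counted from the minimum at the reactant end of the path. The calculation adds a reaction energy of 17.9 kcal/mol in enthalpy between the minima at the two ends of the path at ωB97X-D/def2-TZVP//B3LYP-D3(BJ)/def2-SVP in the gas phase. At this level and between these minima, the step is more endothermic than the near balance that the forecaster expected.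

B: How high is the climb?

A: The climb comes out as a barrier of 34.1 kcal/mol in enthalpy above the minimum at the reactant end of the path at ωB97X-D/def2-TZVP//B3LYP-D3(BJ)/def2-SVP in the gas phase. The blind forecast of 30.0 kcal/mol for the barrier in enthalpy above the minimum at the reactant end of the path at ωB97X-D/def2-TZVP//B3LYP-D3(BJ)/def2-SVP in the gas phase came out 4.1 kcal/mol too low.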